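The question: for the step `CC[N+:1](=[CH2:8])[O-:6].N#Cc1cccc([C:4]#[CH:3])c1>>CC[N:1]1[CH2:8][CH:3]=[C:4](c2cccc(C#N)c2)[O:6]1`, how high is the barrier, and what does the transition state look like?

The forecaster could see the structures, the bonds that change, the level and the medium; it could see no number of the calculation. As drawn, from left to right, this step is a 1,3-dipolar cycloaddition of a nitrone to an alkyne. Partner A is `[CH2:8]=[N+:1]([O-:6])CC`, which bears N1, O6 and C8, and partner B is `[CH:3]#[C:4]c1cccc(C#N)c1`, which bears C3 and C4.

The structures can be read directly. C8 is a methylene carbon joined by a double bond to N1, and N1 also carries O6 and an ethyl group. C3 is the terminal carbon of the alkyne and still bears its hydrogen. C4 is the internal carbon, and it carries a benzene ring with a cyano group in the meta position. Two bonds form, C8-C3 and O6-C4, and the atoms N1, C8, C3, C4 and O6 close a ring of five atoms in the product. C8-N1 drops to a single bond, C3 and C4 keep a double bond between them, and O6 stays bonded to N1.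

The forecaster reasoned that the alkyne would be a bit less reactive toward the nitrone than an alkene. It reasoned that the loss of translational and rotational freedom in a bimolecular step would add an entropic penalty to the free energy barrier. The forecaster concluded that these two points would together give a barrier of a certain height, and it guessed one figure for that height. The forecaster expected C8-C3 to be the more advanced of the two forming bonds, because its two termini should be the best matched in their orbitals. The forecaster expected O6-C4 to lag, since that bond would form at a carbon carrying the conjugated aryl group. It guessed one length for each bond on these lines. The forecaster pictured both bonds as still long at the saddle point, and it judged the transition state early.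

Now to the calculation, and to the geometry of the saddle point, which has a single imaginary frequency of 400i cm-1. The calculation finds a C8-C3 distance of 2.08 Å at the transition state. The forecast of 2.20 Å for C8-C3 proved 0.12 Å too long, which counts as a hit. The other forming bond comes out with an O6-C4 distance of 2.28 Å. The forecast of 2.40 Å for O6-C4 proved 0.12 Å too long, which counts as a hit. For scale, the finished ring has a C8-C3 distance of 1.50 Å at the product end of the path and an O6-C4 distance of 1.37 Å. In the motion across the saddle point, C8-C3 makes up 78% of the stretching of the two forming bonds in the imaginary mode, and O6-C4 makes up 22% of the stretching of the two forming bonds in the imaginary mode.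

Distances alone leave open how far the bonding has come, and for this a measure of bonding is needed. The bond orders are of Wiberg's kind, in the IAO basis and the charges are IAO charges, at B3LYP-D3(BJ)/def2-SVP. The two new bonds carry a bond order of 0.40 for C8-C3 at the transition state and a bond order of 0.24 for O6-C4. C8-C3 stands at 39% of its change in bond order, and O6-C4 stands at 22% of its change in bond order. The two forming bonds have made 31% of their change in bond order on average. As to the position of the saddle point, the blind forecast that the transition state would be early holds: the saddle point is early. The three bonds already present in the partners carry a bond order of 1.36 for C8-N1 at the transition state, a bond order of 2.44 for C3-C4 and a bond order of 1.27 for N1-O6. At the transition state, C8-C3 is further along than O6-C4. Along the path C8-C3 changes before O6-C4, and along the path the bonds change in one stage.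

The next matter is the energy of the step, and the convention comes here: what follows is free energy (harmonic, 1 M) at ωB97M-V/def2-TZVP on geometries from B3LYP-D3(BJ)/def2-SVP in the gas phase, with each barrier counted from the separated molecules, wherever nothing else is named. The frontier orbitals of the separate partners open this part. Partner A has the HOMO of partner A at -6.1 eV at B3LYP-D3(BJ)/def2-SVP and the LUMO of partner A at -0.7 eV at B3LYP-D3(BJ)/def2-SVP. Partner B has the HOMO of partner B at -7.1 eV at B3LYP-D3(BJ)/def2-SVP and the LUMO of partner B at -1.9 eV at B3LYP-D3(BJ)/def2-SVP. The gap from the HOMO of partner B to the LUMO of partner A at B3LYP-D3(BJ)/def2-SVP, 6.4 eV, is larger than the gap from the HOMO of partner A to the LUMO of partner B at B3LYP-D3(BJ)/def2-SVP, 4.2 eV. Turning to the charges on the way to the saddle point, partner A has given up 0.07 e of charge at the transition state, and partner B has taken up 0.07 e of charge at the transition state. At the atoms of the nitrone, O6 carries -0.51 e on O6 at the reactant end of the path and then -0.44 e on O6 at the transition state. C8 carries -0.25 e on C8 at the reactant end of the path and then -0.19 e on C8 at the transition state.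

For the step as a whole, the calculation gives a reaction energy that comes to -36.3 kcal/mol in free energy (harmonic, 1 M) between the separate, relaxed molecules of the two sides at ωB97M-V/def2-TZVP//B3LYP-D3(BJ)/def2-SVP in the gas phase. The climb to the saddle point, the last item of the question, is a barrier that comes to 23.0 kcal/mol in free energy (harmonic, 1 M) above the separated molecules at ωB97M-V/def2-TZVP//B3LYP-D3(BJ)/def2-SVP in the gas phase. The blind forecast of 27.0 kcal/mol for the barrier in free energy (harmonic, 1 M) above the separated molecules at ωB97M-V/def2-TZVP//B3LYP-D3(BJ)/def2-SVP in the gas phase proved 4.0 kcal/mol too high.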